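I start with what is drawn. `[CH2:13]=[C:3]1[CH:9]=[C:10]1[NH2:12]` is a three-membered carbon ring. C10 carries the amino group through N12, and C3 carries the exocyclic methylene end, C13. C9, the third ring atom, bears one hydrogen. The partner `N[NH:8][NH2:1]` is a chain of three nitrogens. N8 is the middle one, with H8 on it; N1 is a terminal one, with H1 on it.

Now I list the changes. Three bonds break: N8-H8, N1-H1 and N12-H12. Two bonds form: H12-H8 and C13-H1. The new H12-H8 bond makes `[H][H]`. N8-N1 rises to a double bond, which gives `[H]/N=N\N`. C3-C13 drops to a single bond, and the methylene end is now a methyl group. C9-C10 drops to a single bond. C3-C9 rises to a double bond. N12-C10 rises to a double bond. That gives `[H]/N=c1\cc1C`, and all of it happens in the same step.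

The saddle point of this step and the minima on both sides were optimised at B3LYP-D3(BJ)/def2-SVP. Every other level here is a single point on those geometries. So I have three questions. How high is the barrier at the geometry's own level? What does each other level give? How far does each stand from the geometry's own level?

Energies are given in electronic energy at B3LYP-D3(BJ)/def2-SVP in the gas phase, unless something else is named, and a barrier is counted from the separated molecules. The climb to the saddle point comes out as a 55.0 kcal/mol barrier in electronic energy above the separated molecules at B3LYP-D3(BJ)/def2-SVP in the gas phase. Between the two sides the calculation gives a 15.7 kcal/mol reaction energy in electronic energy between the separate, relaxed molecules of the two sides at B3LYP-D3(BJ)/def2-SVP in the gas phase.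

I keep the same basis set for the next level. The saddle point stands at a 60.1 kcal/mol barrier in electronic energy above the separated molecules at B3LYP/def2-SVP//B3LYP-D3(BJ)/def2-SVP in the gas phase. The two sides are separated by a 14.6 kcal/mol reaction energy in electronic energy between the separate, relaxed molecules of the two sides at B3LYP/def2-SVP//B3LYP-D3(BJ)/def2-SVP in the gas phase. Set against B3LYP-D3(BJ)/def2-SVP, B3LYP/def2-SVP//B3LYP-D3(BJ)/def2-SVP raises the barrier, counted from the separated molecules, by 5.1 kcal/mol, both in electronic energy in the gas phase.

Now I change the basis set as well and take M06-2X/def2-TZVP. The climb here is a 75.5 kcal/mol barrier in electronic energy above the separated molecules at M06-2X/def2-TZVP//B3LYP-D3(BJ)/def2-SVP in the gas phase. For the two sides I have an 18.4 kcal/mol reaction energy in electronic energy between the separate, relaxed molecules of the two sides at M06-2X/def2-TZVP//B3LYP-D3(BJ)/def2-SVP in the gas phase. Set against B3LYP-D3(BJ)/def2-SVP, M06-2X/def2-TZVP//B3LYP-D3(BJ)/def2-SVP raises the barrier, counted from the separated molecules, by 20.5 kcal/mol, both in electronic energy in the gas phase.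

The last level keeps that same basis set. The saddle point lies at a 74.2 kcal/mol barrier in electronic energy above the separated molecules at ωB97M-V/def2-TZVP//B3LYP-D3(BJ)/def2-SVP in the gas phase. The two sides stand at a 16.9 kcal/mol reaction energy in electronic energy between the separate, relaxed molecules of the two sides at ωB97M-V/def2-TZVP//B3LYP-D3(BJ)/def2-SVP in the gas phase. Set against B3LYP-D3(BJ)/def2-SVP, ωB97M-V/def2-TZVP//B3LYP-D3(BJ)/def2-SVP raises the barrier, counted from the separated molecules, by 19.2 kcal/mol, both in electronic energy in the gas phase.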